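`O=c1o[c:3](-c2ccccc2)[cH:5][cH:1][cH:7]1.[CH:2]#[CH:4]>>O=C1O[C@@:3]2(c3ccccc3)[CH:5]=[CH:1][C@@H:7]1[CH:2]=[CH:4]2`

`O=c1o[c:3](-c2ccccc2)[cH:5][cH:1][cH:7]1.C[C:2]#[CH:4]>>C[C:2]1=[CH:4][C@:3]2(c3ccccc3)OC(=O)[C@H:7]1[CH:1]=[CH:5]2`

Read from left to right, both reactions drawn here are of one class: each is a Diels-Alder reaction of a 2-pyrone with an alkyne.

Both the hydrogen member and the methyl member start from the same pyrone and build the same bridged skeleton. The pyrone is a six-membered ring of five carbons and one oxygen, with a carbonyl group on a carbon next to that oxygen. The other carbon beside the ring oxygen is C3, which carries a phenyl group; from C3 the ring runs on through C5 and C1 to C7, each of these three with one hydrogen, and C7 is joined to the carbonyl carbon. The partner is an alkyne with C2 and C4 as its two carbons: acetylene in the hydrogen member, propyne in the methyl member. In both reactions two bonds form, C7-C2 and C3-C4, and no bond breaks. C1-C5 rises to a double bond, C7-C1 drops to a single bond, and C5-C3 drops to a single bond. C2-C4, a triple bond in the alkyne, is a double bond in the product. The one group changed sits on C2: a hydrogen in the hydrogen member, a methyl group in the methyl member. C2 is itself an atom that gains a bond, and C4 carries a hydrogen in both. Each product is a bicyclic lactone with C3 and C7 as bridgeheads, linked by three bridges of two atoms each: C5 and C1, C2 and C4, and the ring oxygen with the carbonyl carbon.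

No structure is optimised anew for either level: the geometries are those of B3LYP-D3(BJ)/def2-SVP; the numbers compared are electronic energies in the gas phase; no lower barrier is named where the two lie within 1.0 kcal/mol; for either member a barrier is the height above the separated molecules.

At B3LYP-D3(BJ)/def2-SVP the barrier is 19.8 kcal/mol for the hydrogen member and 20.9 kcal/mol for the methyl member, a gap of 1.1 kcal/mol with the hydrogen member as the lower.

At ωB97M-V/def2-TZVP the calculation gives 22.8 kcal/mol for the hydrogen member and 23.7 kcal/mol for the methyl member, a gap of 0.9 kcal/mol: too close to call.

Between B3LYP-D3(BJ)/def2-SVP and ωB97M-V/def2-TZVP the two barriers move by +3.0 kcal/mol (the hydrogen member) and +2.8 kcal/mol (the methyl member); the methyl member's barrier less the hydrogen member's makes a gap of +1.1 kcal/mol before the change and of +0.9 kcal/mol after, a move of 0.2 kcal/mol.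

Taking the counted pairs of the class together, 533 pairs of 315 reactions, a gap moves by 0.6 kcal/mol in the median where a barrier moves by 4.6 kcal/mol (sizes alone), and by 1.4 kcal/mol or less in eight pairs of ten; of the 344 pairs whose gap is called at B3LYP-D3(BJ)/def2-SVP, the order is kept at ωB97M-V/def2-TZVP by 251, turned round by 14 and too close to call for 79; this pair is one of those counted.

For a further pair of this class, take the gap at B3LYP-D3(BJ)/def2-SVP as the estimate of the gap at ωB97M-V/def2-TZVP, usually to within 1.4 kcal/mol; the barriers themselves move at least twice as far: 4.6 kcal/mol in the median against 0.6 kcal/mol; how true either level is lies outside these numbers.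

Worked on this pair: a move of 0.2 kcal/mol, within the 1.4 kcal/mol that eight of ten keep; the pair's order, called at B3LYP-D3(BJ)/def2-SVP, comes too close to call at ωB97M-V/def2-TZVP.

How often such an estimate holds was counted on some computed cases of the class; for further cases it may hold less often.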